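Groups at the reacting atoms, straight from the drawing: `[CH:3]#[N+:7][NH-:8].COC[C:6]#[CH:5]>>COC[c:6]1[cH:3][n:7][nH:8][cH:5]1`. The step drawn here, read from left to right, is a 1,3-dipolar cycloaddition of a nitrile imine to an alkyne.

The nitrile imine is a chain of three heavy atoms: C3, N7 and N8. C3 carries one hydrogen and is joined to N7 by a triple bond. N7 carries the formal positive charge and has no hydrogen. N8 carries one hydrogen and the formal negative charge. The molecule is neutral overall, and those two hydrogens are all it has at its ends: it bears no substituent. The alkyne has its triple bond between C5 and C6. C5 is the terminal carbon, with one hydrogen. C6 carries the methoxymethyl group, whose methylene is joined directly to C6. The ether oxygen is joined to that methylene and takes part in no bond change.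

Two bonds form, and each joins one molecule to the other. C3-C6 forms between the carbon end of the nitrile imine and the substituted alkyne carbon. N8-C5 forms between the nitrogen end and the terminal alkyne carbon. C3-N7 and C6-C5, both triple bonds as drawn, are bonds of the new ring in the product. Nothing is drawn as breaking, and no hydrogen changes its atom.

At the saddle point, the reacting atoms C3, N7, N8, C5 and C6 form a ring of five atoms.

The product `COC[c:6]1[cH:3][n:7][nH:8][cH:5]1` is a neutral five-membered ring with N7 and N8 as neighbours. The methoxymethyl group is on C6, flanked by C3 and C5, and the formal charges are gone.

B3LYP-D3(BJ)/def2-SVP for energies, geometries and harmonic frequencies alike, ideal gases at 298.15 K and 1 atm each; in this class two molecules meet at the saddle point, and barriers count from the separated molecules. Added here are the changes in zero-point energy and thermal enthalpy and the entropy term, which is minus the temperature times the change in entropy. The barrier goes from 5.4 kcal/mol in electronic energy to 17.6 kcal/mol in free energy: by +12.2 kcal/mol. Two molecules become one unit at the saddle point, so free motion turns into vibration: the entropy term alone comes to +11.6 kcal/mol. In the 108 reactions counted for this class the median correction is +12.3 kcal/mol, four in five from +11.3 kcal/mol to +13.9 kcal/mol; here it lies inside that range. Among these reactions a correction of +12.3 kcal/mol brought the electronic barrier to the one in free energy, within a margin of 1.6 kcal/mol, in at least four cases in five. This reaction's own sum, 17.7 kcal/mol, misses the computed 17.6 kcal/mol by 0.1 kcal/mol: inside the margin.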